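The reactant is a five-membered ring that holds an oxygen atom, a nitrogen atom and three carbon atoms; one ring carbon carries a methylene group outside the ring, and the nitrogen is doubly bonded to the carbon that lies between it and the oxygen. The labelled reaction is `C=[C:3]1C[N:1]=[CH:2][O:4]1>>C=[C:3]1C[N:1]1[CH:2]=[O:4]`. In the step C3-N1 forms and C3-O4 breaks, which leaves a three-membered ring with a formyl group on its nitrogen.

The IAO charges on the labelled atoms, at B3LYP-D3(BJ)/def2-SVP, in e, each at the reactant end of the path, at the transition state and at the product end: C3 0.18, 0.21, 0.12; O4 -0.31, -0.49, -0.41; C2 0.20, 0.28, 0.31; N1 -0.32, -0.39, -0.21. O4 is the ring oxygen of the reactant, bonded to two carbon atoms there, and it is the carbonyl oxygen of the formyl group in the product; the largest shift toward negative charge among the labelled atoms on the way to the transition state is O4's: 0.18 e. Signs left aside, there is more charge on the labelled atoms at the transition state than at the reactant end of the path or at the product end.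

Bond by bond, the Wiberg order (IAO basis, at B3LYP-D3(BJ)/def2-SVP) at the reactant end of the path, the transition state, the product end: C3-N1 0.03, 0.40, 1.05; C3-O4 1.00, 0.17, 0.01; C2-O4 1.04, 1.60, 1.83; C2-N1 1.87, 1.37, 1.11. C3 is the ring carbon that bears the methylene group outside the ring; it is bonded to the oxygen in the reactant and to the nitrogen in the product, and the reacting atoms form a ring of four atoms at the transition state. In the calculation, at the transition state C3-O4, which breaks, has gone through 84% of its change in bond order, the most among the bonds that form or break, and C3-N1, which forms, through 37%, the least. A synchronicity of 1 would mean that the bonds that form or break (C3-N1 and C3-O4) have all gone through the same share of their change in bond order at the transition state; it is 0.61, and the bonds that only change their order are not counted in it. The Wiberg orders of an atom's own changing bonds, summed at the reactant end of the path, then at the transition state, then at the product end: O4 (C3-O4 and C2-O4): 2.04, 1.77, 1.84, with a value at the transition state that is neither its lowest nor its highest by as much as 0.10. For the passage of C3 from the oxygen to the nitrogen the calculation gives a 72.4 kcal/mol barrier in electronic energy above the minimum at the reactant end of the path at ωB97M-V/def2-TZVP//B3LYP-D3(BJ)/def2-SVP in the gas phase.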